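Start where the forecaster started. What could it see? The structures, the bonds that change, the level, the medium and the question. What could it not see? Any number from the calculation. You get the same view:

`CS[C:9](=[S:4])[O:7][C@@H:6](C#N)[CH2:2]C(F)(F)F>>CS[C:9]([SH:4])=[O:7].N#C/[CH:6]=[CH:2]/C(F)(F)F`

The step drawn here, read from left to right, is a Chugaev elimination.

Read the left side with me. C6 carries the cyano group and O7, and its neighbour C2 carries the trifluoromethyl group and H2. O7 is joined to C9, which is double-bonded to S4 and also carries a methylthio group. Now compare the right side. H2-S4 forms, while H2-C2 and C6-O7 break. C2-C6 rises to a double bond, O7-C9 rises to a double bond, and C9-S4 drops to a single bond. Trace H2, C2, C6, O7, C9 and S4 and you have a ring of six atoms.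

What would someone make of this from the structures alone? The forecaster reasoned that the cyano group on C6 would give no help to positive charge there. It expected C6-O7 to be reluctant to break, and it expected that bond to be well extended at the transition state. The forecaster thought the trifluoromethyl group would make H2 easier for S4 to pull off. It also thought that group would weigh on the new double bond. The cyano group was expected to pay some of that back in the alkene. The forecaster judged the step uphill in electronic energy overall, and it expected a barrier to match. The forecaster inferred a late transition state from that uphill balance and the hard C6-O7 cleavage. It expected both H2-C2 and C6-O7 to be stretched at that point, with H2 already partly transferred.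

Now to the calculation. How high is the climb? Unless something else is named, barriers are counted from the minimum at the reactant end of the path and given in electronic energy, in the gas phase, at ωB97X-D/def2-TZVP//B3LYP-D3(BJ)/def2-SVP. The climb comes out as a barrier of 39.8 kcal/mol at ωB97X-D/def2-TZVP//B3LYP-D3(BJ)/def2-SVP in the gas phase, in electronic energy, above the minimum at the reactant end of the path. The blind forecast of 34.0 kcal/mol for the barrier in electronic energy above the minimum at the reactant end of the path at ωB97X-D/def2-TZVP//B3LYP-D3(BJ)/def2-SVP in the gas phase was 5.8 kcal/mol too low. And the balance of the whole step? The calculation has a -0.6 kcal/mol reaction energy at ωB97X-D/def2-TZVP//B3LYP-D3(BJ)/def2-SVP in the gas phase, in electronic energy, between the minima at the two ends of the path.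

Take the carbon-hydrogen bond next. The path opens with an H2-C2 distance of 1.10 Å at the reactant end of the path, and the saddle point has an H2-C2 distance of 1.24 Å at the transition state. The forecast of 1.40 Å for H2-C2 was 0.16 Å too long.

Over at the oxygen, the path opens with a C6-O7 distance of 1.43 Å at the reactant end of the path, and the saddle point has a C6-O7 distance of 2.00 Å at the transition state. The forecast of 2.05 Å for C6-O7 was 0.05 Å too long, which counts as a hit.

What about the sulfur end of the transfer? The saddle point has an H2-S4 distance of 1.78 Å, and the path closes with an H2-S4 distance of 1.35 Å at the product end of the path. Which arrangement do H2 and O7 take? The optimised structure has an angle H2-C2-C6-O7 of 0° at the transition state.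

Now for the electrons. The charges are IAO charges and the bond orders are of Wiberg's kind, in the IAO basis, at B3LYP-D3(BJ)/def2-SVP. At the saddle point you find an H2-C2 bond order of 0.58 at the transition state, a C6-O7 bond order of 0.36 and an H2-S4 bond order of 0.33. The bond order of C6-O7 at the transition state, 0.36, is smaller than that of H2-C2, 0.58. The same structure also carries a C2-C6 bond order of 1.24 at the transition state, an O7-C9 bond order of 1.45 and a C9-S4 bond order of 1.30.

How many stages are there? The path has a single stage. Turn those bond orders into progress. H2-C2 has covered 37% of the way to its product bond order at the transition state, and H2-S4 has covered 34% of the way to its product bond order. H2-C2 and H2-S4 are about equally far along at the transition state. C6-O7 has covered 61% of the way to its product bond order at the transition state. The three forming and breaking bonds have made 44% of their change in bond order on average. One more number belongs here: a synchronicity of 0.80 at the transition state.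

Where on the path, then, does the saddle point sit? The blind forecast that the transition state would be late does not hold: the transition state is central.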